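The problem as set: the reactant `[H]/N=C(/C)OCC#C` falls apart in one step, `C/[C:7](=[N:9]/[H])[O:4]C[C:1]#[CH:3]>>C1[C:1](=[CH2:3])[O:4]1.C[C:7]#[N:9]`. How high is the barrier above the reactant, and which of C7-O4 and C3-H9 is further along at the transition state? The convention for the answer comes next.

The energies are electronic energies at B3LYP-D3/TZVP in the gas phase, each side as the set optimised it, each molecule on its own: the energies and the saddle point come from the RGD1 data set, which assigned the saddle point to this reaction with a trained classifier and reports no path followed from it at a DFT level. Ours are the bond orders (Wiberg, IAO basis) and the IAO charges, at B3LYP-D3(BJ)/def2-SVP on the set's geometries.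

What has to be known before any number? Which bonds change. In the drawn structures H9 sits on N9 in the reactant and on C3 in the product, so N9-H9 breaks and C3-H9 forms. C7-O4 breaks, and O4-C1 forms. O4 keeps its methylene carbon, which is bonded to C1, so a three-membered ring closes in one product; the other product is a nitrile. The reacting atoms form a ring of six atoms at the saddle point.

How high should the barrier be? The forecaster reasoned that an alkyne carbon is an unwilling acceptor of hydrogen and that the alkyne would have to bend at both carbons. It reasoned that the cost of the small ring would be paid partly at the saddle point, so the forecaster expected a barrier above that of ordinary hydrogen-shift fragmentations. The calculation gives a barrier of 65.5 kcal/mol above the reactant. On the barrier: the blind forecast of 50.0 kcal/mol for the barrier was 15.5 kcal/mol too low. The two sides differ by an 11.9 kcal/mol reaction energy. The way back has a 53.6 kcal/mol reverse barrier above the separate products.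

How long are the two new bonds at the saddle point? The forecaster expected the hydrogen to sit roughly between its two partners, with the new bond to carbon clearly stretched. The forecaster thought the oxygen-carbon distance should be long, since it judged that the small ring would best be closed late. The calculation gives 1.36 Å for C3-H9 and 2.19 Å for O4-C1 and 1.28 Å for N9-H9 and 2.24 Å for C7-O4 at the transition state. On the bond to hydrogen: the forecast of 1.45 Å for C3-H9 was 0.09 Å too long, which counts as a hit. On the ring closure: the forecast of 2.05 Å for O4-C1 was 0.14 Å too short, which counts as a hit.

How far has each of the two bonds in question come? By bond order, C7-O4 has made 79% of its change in bond order, and C3-H9 has made 41% of its change in bond order.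

Answer: a barrier of 65.5 kcal/mol above the reactant at B3LYP-D3/TZVP; C7-O4 further along than C3-H9 at the transition state.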